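The question is how high the barrier of the step `C[c:4]1[n:8][n:6][cH:1][n:10][n:9]1.CC(C)[C:5](C)=[CH2:2]>>CC(C)[C@@:5]1(C)[C@@:4]2(C)[N:8]=[N:6][C@H:1]([N:10]=[N:9]2)[CH2:2]1` is, and which quantity the word barrier stands for.

The first molecule is a six-membered ring of four nitrogen atoms and two carbon atoms. C4 carries a methyl group and C1 a hydrogen, with N8 and N6 between them on one side and N10 and N9 on the other. In the second molecule C2 is a methylene end, double-bonded to C5, and C5 carries a methyl group and an isopropyl group. C4-C5 and C1-C2 form. N8-N6 and N9-N10 rise to double bonds and C5-C2 drops to a single bond. The step drawn here, read from left to right, is a Diels-Alder reaction of an azine with an alkene.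

From these groups one would expect electron density to flow from the alkene into the ring. The forecaster reasoned that the alkyl groups on the alkene and the lone hydrogen on C1 should pull the barrier down. The forecaster argued that the groups on C4 and C5 would tax the closure of C4-C5 and lift the barrier. The forecaster thought that two new carbon-carbon single bonds should outweigh the ring's lost stabilization, so the step should run downhill. The forecaster judged that the two adjacent substituted centres and the bicyclic frame would eat into that gain.

For the numbers, unless the sentence names something else, read every energy as electronic energy at ωB97M-V/def2-TZVP on geometries from B3LYP-D3(BJ)/def2-SVP in the gas phase and every barrier as measured from the separated molecules. Read this way, the calculation gives a 16.2 kcal/mol barrier above the separated molecules, in electronic energy at ωB97M-V/def2-TZVP//B3LYP-D3(BJ)/def2-SVP in the gas phase. As for the height of that climb, the blind forecast of 22.0 kcal/mol for the barrier in electronic energy above the separated molecules at ωB97M-V/def2-TZVP//B3LYP-D3(BJ)/def2-SVP in the gas phase turned out 5.8 kcal/mol too high.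

Starting from bare electronic energy, zero-point energy brings an 18.4 kcal/mol barrier above the separated molecules, in electronic energy with zero-point energy at ωB97M-V/def2-TZVP//B3LYP-D3(BJ)/def2-SVP in the gas phase. Enthalpy brings a 17.3 kcal/mol barrier above the separated molecules, in enthalpy at ωB97M-V/def2-TZVP//B3LYP-D3(BJ)/def2-SVP in the gas phase. The next kind, free energy, brings a 33.3 kcal/mol barrier above the separated molecules, in free energy (harmonic, 1 atm) at ωB97M-V/def2-TZVP//B3LYP-D3(BJ)/def2-SVP in the gas phase.

The treatment of low modes after Grimme places each vibration's entropy between that of a harmonic oscillator and that of a free rotor, closer to the rotor the softer the vibration, while zero-point energy and enthalpy stay harmonic. With this treatment the step has a 33.0 kcal/mol barrier above the separated molecules, in free energy (low modes after Grimme, 1 atm) at ωB97M-V/def2-TZVP//B3LYP-D3(BJ)/def2-SVP in the gas phase. The other standard state brings a 31.4 kcal/mol barrier above the separated molecules, in free energy (harmonic, 1 M) at ωB97M-V/def2-TZVP//B3LYP-D3(BJ)/def2-SVP in the gas phase and a 31.2 kcal/mol barrier above the separated molecules, in free energy (low modes after Grimme, 1 M) at ωB97M-V/def2-TZVP//B3LYP-D3(BJ)/def2-SVP in the gas phase.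

The next question is the level of theory. Level after level on the same structures (the saddle point and the minima on both sides, from B3LYP-D3(BJ)/def2-SVP), the barrier in electronic energy above the separated molecules in the gas phase reads 11.0 kcal/mol at B3LYP-D3(BJ)/def2-SVP, 10.3 kcal/mol at B3LYP-D3(BJ)/6-31G(d), 11.4 kcal/mol at M06-2X/6-31G(d), 17.6 kcal/mol at ωB97X-D/def2-TZVP and 16.2 kcal/mol at ωB97M-V/def2-TZVP. With B3LYP-D3(BJ)/def2-SVP as the reference, B3LYP-D3(BJ)/6-31G(d)//B3LYP-D3(BJ)/def2-SVP moves the barrier, counted from the separated molecules, by no more than 0.7 kcal/mol, in electronic energy in the gas phase: the two values count as about the same. With B3LYP-D3(BJ)/def2-SVP as the reference, M06-2X/6-31G(d)//B3LYP-D3(BJ)/def2-SVP moves the barrier, counted from the separated molecules, by no more than 0.4 kcal/mol, in electronic energy in the gas phase: the two values count as about the same. With B3LYP-D3(BJ)/def2-SVP as the reference, ωB97X-D/def2-TZVP//B3LYP-D3(BJ)/def2-SVP gives a barrier, counted from the separated molecules, that is 6.6 kcal/mol higher, in electronic energy in the gas phase.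

The path ends with a reaction energy that comes to -15.3 kcal/mol between the minima at the two ends of the path, in electronic energy at ωB97M-V/def2-TZVP//B3LYP-D3(BJ)/def2-SVP in the gas phase. The same path carries a reaction energy that comes to -9.8 kcal/mol between the minima at the two ends of the path, in electronic energy at B3LYP-D3(BJ)/def2-SVP in the gas phase. The step has a reaction energy that comes to -21.3 kcal/mol between the separate, relaxed molecules of the two sides, in electronic energy at ωB97M-V/def2-TZVP//B3LYP-D3(BJ)/def2-SVP in the gas phase. The blind forecast of -21.0 kcal/mol for the reaction energy in electronic energy between the separate, relaxed molecules of the two sides at ωB97M-V/def2-TZVP//B3LYP-D3(BJ)/def2-SVP in the gas phase turned out 0.3 kcal/mol too high, which counts as a hit.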